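A: The forecaster saw only the structures, the bonds that change, the level, the medium and what was asked; it saw no number of the calculation.

B: Then put the drawing on the table first.

A: The step as drawn: `C[N+:1](C)([C@@H:3](c1ccccc1Cl)[CH:5]=[CH2:8])[O-:9]>>C[N:1](C)[O:9][CH2:8]/[CH:5]=[CH:3]/c1ccccc1Cl`. As drawn, from left to right, this step is a [2,3]-Meisenheimer rearrangement of an allylic amine oxide.

B: What can be read straight off that?

A: On the left, N1 carries a formal positive charge, two methyl groups, O9 with its formal negative charge, and C3. C3 bears the ortho-chlorophenyl ring and the vinyl group, whose far end is C8. On the right, N1 is neutral, O9 sits between N1 and C8, and the ring hangs on a trans double bond.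

B: Which bonds change on the way across?

A: C8-O9 forms and C3-N1 breaks. C5-C3 rises to a double bond and C8-C5 drops to a single bond.

B: What did the forecaster make of the bond that breaks?

A: The forecaster reasoned that the breaking bond was already weak and polarized. It expected a strong new carbon-oxygen bond and a neutral product in place of a zwitterion, so the step should be strongly exothermic.

B: And the chlorophenyl ring on C3?

A: The forecaster thought the ring would stabilize C3 as the bond to N1 broke. It expected conjugation with the ring in the product to lower the barrier too.

B: Where did that leave the transition state?

A: The forecaster concluded that the transition state would be early. It expected C3-N1 to be appreciably stretched but far from broken there, and it expected C8-O9 to remain long. It guessed a figure for the barrier and for each of those two lengths.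

B: Take the breaking bond first.

A: The path opens with C3-N1 at 1.62 Å at the reactant end of the path, and the saddle point has C3-N1 at 1.99 Å at the transition state. The forecast of 2.05 Å for C3-N1 is 0.06 Å longer than the calculated value and counts as a hit.

B: The forming bond?

A: The path closes with C8-O9 at 1.42 Å at the product end of the path, and the saddle point shows C8-O9 at 2.67 Å at the transition state. The forecast of 2.15 Å for C8-O9 is 0.52 Å shorter than the calculated value. For what comes next, by bond order is meant the Wiberg bond order in the IAO basis, by charge the IAO charge, at B3LYP-D3(BJ)/def2-SVP.

B: How far have the bonds come at the saddle point, then?

A: The computed structure has a bond order of 0.11 for C8-O9 at the transition state and a bond order of 0.48 for C3-N1. The two carbon-carbon bonds stand with a bond order of 1.17 for C5-C3 and a bond order of 1.80 for C8-C5.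

B: And as a share of the way?

A: C8-O9 has covered 9% of the way to its product bond order, and C3-N1 has covered 40% of the way to its product bond order. On average the two forming and breaking bonds stand at 24% of their change in bond order. At the transition state, C8-O9 is less advanced than C3-N1. The blind forecast that the transition state would be early holds: the saddle point is early.

B: What do the charges do on the way there?

A: On the oxygen the calculation sets O9 with a charge of -0.68 e at the reactant end of the path beside O9 with a charge of -0.53 e at the transition state. The nitrogen pairs N1 with a charge of 0.28 e at the reactant end of the path with N1 with a charge of 0.24 e at the transition state. The methylene end pairs C8 with a charge of -0.25 e at the reactant end of the path with C8 with a charge of -0.24 e at the transition state.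

B: Now the energy. How high is the climb?

A: First the convention: barriers are counted from the reactant at its lowest located minimum; unless something else is named they are given in electronic energy, in the gas phase, at ωB97M-V/def2-TZVP//B3LYP-D3(BJ)/def2-SVP. The step as a whole comes to a -13.3 kcal/mol reaction energy in electronic energy between the separate, relaxed molecules of the two sides at ωB97M-V/def2-TZVP//B3LYP-D3(BJ)/def2-SVP in the gas phase.

B: What does a solvent continuum do to the climb?

A: Going from the gas phase to a conductor-like polarizable continuum model of acetonitrile at B3LYP-D3(BJ)/def2-SVP, in electronic energy, raises the barrier, counted from the reactant at its lowest located minimum, by 1.6 kcal/mol. Going from the gas phase to the SMD (solvation model based on density) continuum model of toluene at B3LYP-D3(BJ)/def2-SVP, in electronic energy, moves the barrier, counted from the reactant at its lowest located minimum, by 0.2 kcal/mol, which counts as about the same.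

B: And the barrier itself, level by level?

A: Keeping the structures of the saddle point and of the minima on both sides as B3LYP-D3(BJ)/def2-SVP gave them, the barrier in electronic energy above the reactant at its lowest located minimum in the gas phase is 7.0 kcal/mol at B3LYP-D3(BJ)/def2-SVP, 8.0 kcal/mol at B3LYP/6-31G(d), 9.5 kcal/mol at PBE0-D3(BJ)/def2-SVP, 13.7 kcal/mol at ωB97X-D/def2-TZVP and 15.9 kcal/mol at ωB97M-V/def2-TZVP. The blind forecast of 15.0 kcal/mol for the barrier in electronic energy above the reactant at its lowest located minimum at ωB97M-V/def2-TZVP//B3LYP-D3(BJ)/def2-SVP in the gas phase lies 0.9 kcal/mol under the calculated value and counts as a hit.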